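The bonds to be made and broken are named in `O=[C:7]1[CH:1]=[C:4](Cl)[C@H:8]1C1OCCO1>>O=[C:7]=[CH:1]/[C:4](Cl)=[CH:8]/C1OCCO1`: C7-C8, C7-C1, C4-C8 and C1-C4. As drawn, from left to right, this step is an electrocyclic ring opening of a cyclobutenone to a vinylketene.

Note to self, left side of the arrow: the reactant has a four-membered carbon ring built from C7, C1, C4 and C8. C7 is the carbonyl carbon and carries the ring's one oxygen substituent as a double bond. C1 carries one hydrogen and is double-bonded to C4. C4 carries the chlorine. C8 is the saturated ring carbon, bonded to both C7 and C4, and it is a stereocentre as drawn. It carries one hydrogen and a dioxolane ring, attached through the acetal carbon that stands between the two oxygens of that ring.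

Now the changes, bond by bond. C7-C8 breaks, and this is the one connection lost. No bond forms between atoms that were unconnected in the reactant. C7-C1 rises to a double bond. C4-C8 rises to a double bond. C1-C4 drops to a single bond. The dioxolane ring is a spectator as drawn, its five ring atoms untouched.

What is new in the product: the four-membered ring is gone and the carbons form an open chain. C7 now bears two double bonds, one to oxygen and one to C1, which is the ketene unit. C8 is no longer a stereocentre. The new C4-C8 double bond has a defined geometry as drawn, with C1 and the acetal carbon on opposite sides of it.

Both barriers are electronic energies in the gas phase, counted from the reactant at its lowest located minimum, on geometries from B3LYP-D3(BJ)/def2-SVP. 26.2 kcal/mol at M06-2X/def2-TZVP, 27.2 kcal/mol at ωB97M-V/def2-TZVP: this step's barrier moves by +1.0 kcal/mol between the two. Its class, 578 steps computed alike, has a median of +0.8 kcal/mol for that change, with eight of ten from +0.4 kcal/mol to +1.2 kcal/mol: this step lies inside that span. For a next step of this class computed alike: add the class's median to the barrier at M06-2X/def2-TZVP and allow for 0.4 kcal/mol: so near the sum came to the barrier at ωB97M-V/def2-TZVP in eight of ten or more of these steps. For this step the sum is 27.0 kcal/mol and the barrier at ωB97M-V/def2-TZVP 27.2 kcal/mol: 0.2 kcal/mol apart, within the allowance.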